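Question: for the transfer of two hydrogen atoms from `C=CC(N)O` to `NC=O`, follow the reaction along its path and say where the transition state lies, how the four bonds to hydrogen stand there and how high the barrier is.

Answer. At the reactant end nothing has changed yet, and the two molecules are as drawn. The amide `[O:8]=[CH:9][NH2:1]` has a double bond between C9 and O8, and C9 also carries the amino nitrogen N1. Its partner `C=C[CH:10](N)[OH:4]` has a carbon C10 that bears four different things: a vinyl group, an amino group, the hydrogen H10 and the hydroxyl oxygen O4, which in turn holds H4. The products are `[OH:8][CH2:9][NH2:1]` and `C=C[C:10](N)=[O:4]`. Reading one side against the other gives the list of changes. C9-H10 forms and O8-H4 forms. H10-C10 breaks and H4-O4 breaks. C10-O4 rises to a double bond, and C9-O8 drops to a single bond. Both hydrogens thus leave one molecule and arrive at the other, H10 going from carbon to carbon and H4 from oxygen to oxygen. The atoms C10, H10, C9, O8, H4 and O4 close a ring of six at the transition state, while N1 stands outside that ring.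

Three things are open. Does the path pass through an intermediate? Where on it does the transition state come? Which of the hydrogen transfers has come further there?

Two conventions are needed for the answer. For the electronic description, the charges are IAO charges and the bond orders are of Wiberg's kind, in the IAO basis. For the energies, unless something else is named, an energy here is an electronic energy at B3LYP-D3(BJ)/def2-SVP in the gas phase, and a barrier is counted from the complex of the two partners.

The place to look at the start of the path is the pair of contacts across the gap between the molecules, set against the two bonds that still hold the hydrogens: 2% into the stretch of the path in which the bonds change, the electronic energy at B3LYP-D3(BJ)/def2-SVP in the gas phase stands at 18.7 kcal/mol above the complex of the two partners; C9-H10 is 1.83 Å long (bond order 0.06), O8-H4 is 1.69 Å long (0.10), H10-C10 is 1.11 Å long (0.85), H4-O4 is 0.98 Å long (0.77).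

On the number of stages, the path runs in one stage. What to look for next is the top of the profile. In the calculation, the transition state comes at 58% of the stretch of the path in which the bonds change, and judged by how far the bond changes have come, the transition state is central.

Now the four bonds to hydrogen at that place. For H10, the hydrogen that moves between the carbons, at the transition state, H10-C10 and C9-H10 are about equally far along. For H4, the hydrogen that moves between the oxygens, O8-H4 and H4-O4 are about equally far along at the transition state. Setting one transfer against the other, at the transition state, O8-H4 is less advanced than C9-H10, and at the transition state, H10-C10 is further along than H4-O4. The midpoints of the single bonds can be placed on the same scale: H10-C10 reaches half of its change at 56% of the stretch of the path in which the bonds change, and H4-O4 reaches half of its change at 63% of that stretch.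

How high is the top? The path's own profile has a barrier of 36.5 kcal/mol in electronic energy above the complex of the two partners at B3LYP-D3(BJ)/def2-SVP in the gas phase. A single-point energy on the same geometries yields a barrier of 42.2 kcal/mol in electronic energy above the complex of the two partners at ωB97M-V/def2-TZVP//B3LYP-D3(BJ)/def2-SVP in the gas phase.

What remains is the product end, where the same four distances are to be read again, now with the former H10 on C9 and the former H4 on O8: 100% into the stretch of the path in which the bonds change, the electronic energy at B3LYP-D3(BJ)/def2-SVP in the gas phase stands at 11.8 kcal/mol above the complex of the two partners; C9-H10 is 1.11 Å long (bond order 0.89), O8-H4 is 1.00 Å long (0.71), H10-C10 is 1.93 Å long (0.04), H4-O4 is 1.51 Å long (0.16).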